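The structures `Clc1ccc([CH:4]=[N+:7]=[N-:3])cc1.C1COC([C:2]#[CH:9])O1>>Clc1ccc([C@H:4]2[N:7]=[N:3][C:2](C3OCCO3)=[CH:9]2)cc1` put a para-chlorophenyl ring and a hydrogen on the diazo carbon C4, and a dioxolane ring on the inner alkyne carbon C2, while the outer alkyne carbon C9 carries a hydrogen. As drawn, from left to right, this step is a 1,3-dipolar cycloaddition of a diazo compound to an alkyne. As drawn, C4-C9 and N3-C2 are the two new bonds, and C4-N7 drops to a single bond. The dioxolane ring stays on C2, now bonded to N3, and the para-chlorophenyl ring stays on C4, now bonded to C9. At the transition state the reacting atoms form a ring of five atoms: C4, N7, N3, C2 and C9.

The forecaster pictured one concerted step in which both new bonds would form. The forecaster reasoned that the para-chlorophenyl ring would stabilise the dipole somewhat and raise the barrier slightly. It reasoned that the acetal should make the alkyne a reasonable dipolarophile. The forecaster argued that a barrier counted from the complex should be a bit larger than one counted from separated partners. The forecaster reasoned that two new sigma bonds should make the step strongly exothermic at the cost of one alkyne pi bond and the diazo pi bond. It argued that the same starting point should make the reaction energy a bit less negative.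

What follows is electronic energy at ωB97M-V/def2-TZVP on geometries from B3LYP-D3(BJ)/def2-SVP in the gas phase, with each barrier counted from the complex of the two partners, wherever nothing else is named. The computed saddle point comes with a barrier of 19.8 kcal/mol at ωB97M-V/def2-TZVP//B3LYP-D3(BJ)/def2-SVP in the gas phase, in electronic energy, above the complex of the two partners. The blind forecast of 14.0 kcal/mol for the barrier in electronic energy above the complex of the two partners at ωB97M-V/def2-TZVP//B3LYP-D3(BJ)/def2-SVP in the gas phase proved 5.8 kcal/mol too low.

The same saddle point carries other numbers once the kind of energy changes. Zero-point energy gives a barrier of 20.0 kcal/mol at ωB97M-V/def2-TZVP//B3LYP-D3(BJ)/def2-SVP in the gas phase, in electronic energy with zero-point energy, above the complex of the two partners. Enthalpy comes next, with a barrier of 19.1 kcal/mol at ωB97M-V/def2-TZVP//B3LYP-D3(BJ)/def2-SVP in the gas phase, in enthalpy, above the complex of the two partners. The step to free energy brings a barrier of 21.4 kcal/mol at ωB97M-V/def2-TZVP//B3LYP-D3(BJ)/def2-SVP in the gas phase, in free energy (harmonic, 1 atm), above the complex of the two partners.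

The treatment of low modes after Grimme gives each vibration an entropy between that of a harmonic oscillator and that of a free rotor, closer to the rotor the softer the vibration, and keeps zero-point energy and enthalpy harmonic. With that treatment the calculation arrives at a barrier of 21.0 kcal/mol at ωB97M-V/def2-TZVP//B3LYP-D3(BJ)/def2-SVP in the gas phase, in free energy (low modes after Grimme, 1 atm), above the complex of the two partners. On the molar standard state, the harmonic treatment yields a barrier of 21.4 kcal/mol at ωB97M-V/def2-TZVP//B3LYP-D3(BJ)/def2-SVP in the gas phase, in free energy (harmonic, 1 M), above the complex of the two partners. The same standard state with the treatment of low modes yields a barrier of 21.0 kcal/mol at ωB97M-V/def2-TZVP//B3LYP-D3(BJ)/def2-SVP in the gas phase, in free energy (low modes after Grimme, 1 M), above the complex of the two partners.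

The level of theory is the next thing to vary. Keeping the structures of the saddle point and of the minima on both sides as B3LYP-D3(BJ)/def2-SVP gave them, the barrier in electronic energy above the complex of the two partners in the gas phase is 18.8 kcal/mol at B3LYP-D3(BJ)/def2-SVP, 17.5 kcal/mol at PBE0-D3(BJ)/def2-SVP, 21.3 kcal/mol at ωB97X-D/def2-SVP and 19.8 kcal/mol at ωB97M-V/def2-TZVP. Two of these values can be read against the level that supplied the geometries. With B3LYP-D3(BJ)/def2-SVP as the reference, PBE0-D3(BJ)/def2-SVP//B3LYP-D3(BJ)/def2-SVP gives a barrier, counted from the complex of the two partners, that is 1.3 kcal/mol lower, in electronic energy in the gas phase. With B3LYP-D3(BJ)/def2-SVP as the reference, ωB97X-D/def2-SVP//B3LYP-D3(BJ)/def2-SVP gives a barrier, counted from the complex of the two partners, that is 2.5 kcal/mol higher, in electronic energy in the gas phase.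

Continuum solvent models come last. The barrier, counted from the complex of the two partners, moves by 0.0 kcal/mol on the way from the gas phase into a conductor-like polarizable continuum model of acetonitrile, at B3LYP-D3(BJ)/def2-SVP, in electronic energy: the two values count as about the same, and the barrier, counted from the complex of the two partners, moves by 0.1 kcal/mol on the way from the gas phase into the SMD (solvation model based on density) continuum model of acetonitrile, at B3LYP-D3(BJ)/def2-SVP, in electronic energy: the two values count as about the same. The barrier, counted from the complex of the two partners, moves by 0.0 kcal/mol on the way from the gas phase into a conductor-like polarizable continuum model of toluene, at B3LYP-D3(BJ)/def2-SVP, in electronic energy: the two values count as about the same, and the barrier, counted from the complex of the two partners, moves by 0.2 kcal/mol on the way from the gas phase into the SMD (solvation model based on density) continuum model of toluene, at B3LYP-D3(BJ)/def2-SVP, in electronic energy: the two values count as about the same.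

The step leads to the ring of the product. The geometry's own level assigns a -43.9 kcal/mol reaction energy at B3LYP-D3(BJ)/def2-SVP in the gas phase, in electronic energy, between the minima at the two ends of the path. The path ends with a -50.0 kcal/mol reaction energy at ωB97M-V/def2-TZVP//B3LYP-D3(BJ)/def2-SVP in the gas phase, in electronic energy, between the minima at the two ends of the path. The blind forecast of -40.0 kcal/mol for the reaction energy in electronic energy between the minima at the two ends of the path at ωB97M-V/def2-TZVP//B3LYP-D3(BJ)/def2-SVP in the gas phase proved 10.0 kcal/mol too high.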